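Which bonds have to be made, and which have to give way, in `C[C:4]#[N+:2][S-:7].CC(C)(C)[C:9]#[CH:1]>>CC(C)(C)[c:9]1[s:7][n:2][c:4](C)[cH:1]1`? Two bonds form, C4-C1 and S7-C9, and neither has a counterpart on the left. Nothing breaks outright. C4-N2 and C1-C9 are each drawn triple on the left and each stands as a ring bond on the right, and the order of each goes down.

What are the two partners that bring these atoms? One is a nitrile sulfide, a chain of three heavy atoms with a methyl group on its carbon end. C4 is triple-bonded to N2, and N2 is singly bonded to S7. N2 carries the formal positive charge and S7 the formal negative one. The other partner is a terminal alkyne. C9 bears the tert-butyl group and C1 bears the hydrogen.

Which end meets which? The chain offers its two ends, C4 and S7, and the alkyne offers C1 and C9. In the drawn product C4 is joined to C1 and S7 is joined to C9. So the carbon with the hydrogen ends up beside the carbon with the methyl group, and the carbon with the tert-butyl group ends up on sulfur.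

What does the product look like as drawn? Three atoms from the chain and two from the alkyne close a five-membered ring, running S7, N2, C4, C1, C9 and back to S7. It is an isothiazole, with sulfur and nitrogen still neighbours. The formal charges are gone, and every atom of both partners is still there.

How high is the barrier to this step?

Each number in a solvent rests on single points at the gas-phase geometries, in electronic energy at B3LYP-D3(BJ)/def2-SVP, and is set against the gas phase; the barrier is counted from the complex of the two partners; up to 0.5 kcal/mol counts as about the same. The calculation finds a barrier of 13.1 kcal/mol in the gas phase. With the conductor-like model, acetonitrile raises the barrier by 1.7 kcal/mol; toluene raises it by 0.8 kcal/mol. With SMD, acetonitrile raises the barrier by 2.0 kcal/mol; toluene raises it by 1.3 kcal/mol. For each solvent the two continuum models, the conductor-like one and SMD, give barriers within 0.5 kcal/mol of each other.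

By charge is meant the IAO charge. The labelled atoms are C4, N2 and S7 of the nitrile sulfide and the two alkyne carbons C1 and C9, and at them C4-C1 and S7-C9 form and the order of C4-N2 and C1-C9 goes down. At the transition state the labelled atoms bear about as much charge, signs aside, as at the reactant end of the path. Of every 100 steps computed alike whose labelled atoms bear about as much charge, signs aside, at the transition state, acetonitrile in the conductor-like model lowers the barrier in 48, leaves it about the same in 35 and raises it in 17: this step is one of the 17 with the higher barrier; in SMD acetonitrile raises this step's barrier.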